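Look at the groups before anything else, in the reaction as drawn: `Cc1ccc(/[CH:2]=[CH:9]/[CH2:1][SiH2:6]C)cc1>>Cc1ccc([C@@H:2]([SiH2:6]C)[CH:9]=[CH2:1])cc1`. What sits on the reacting atoms on the left? Si6 carries a methyl group and two hydrogens, and its fourth bond goes to C1. C1 is a methylene carbon, and its one carbon neighbour is C9. C9 is an alkene carbon with one hydrogen, joined by the double bond to C2. C2 also has one hydrogen, and it bears the para-tolyl ring, a benzene ring with a methyl group opposite the point of attachment. So the ring stands directly on one end of the alkene, and the methylene carbon with its silyl group stands on the other end. The double bond is drawn trans.

As drawn, from left to right, this step is a 1,3-silyl shift of an allylsilane.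

What has to change to get from left to right? Follow the silicon. Si6-C1 breaks and Si6-C2 forms, so one bond is made and one is lost, and the silyl group passes from one end of the three-carbon chain C1, C9, C2 to the other end. The carbon chain itself stays in one piece, but its double bond changes place: C1-C9 rises to a double bond, and C9-C2 drops to a single bond.

What do you have on the right, then? C1 is now a methylene end, and with C9 it makes up a vinyl group. C2 is a saturated carbon with four different groups on it: the hydrogen, the para-tolyl ring, the vinyl group and the silyl group. That makes C2 a stereocentre, and the product is drawn as one configuration of it. Does any hydrogen move? Count them: C1 keeps two, C9 keeps one and C2 keeps one. Si6 keeps its methyl group and both its hydrogens, and the ring keeps its methyl group. The two molecules are isomers, and the ring and the silicon now stand on the same carbon, C2.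

A bond's progress is the share made of its change in Wiberg bond order from end to end of the path; the energies, electronic, in the gas phase, at B3LYP-D3(BJ)/def2-SVP, count from the minimum at the reactant end of the path. The barrier comes to 47.1 kcal/mol, the reaction energy to +5.7 kcal/mol. The saddle point in numbers: Si6-C2 2.36 Å (bond order 0.24) and Si6-C1 2.43 Å (bond order 0.20). 53%: so far, on the mean, the two forming and breaking bonds have come at the saddle point; over 181 steps of the class, computed alike, the median is 51%, and the middle eight tenths run from 49% to 53%: this step lies at the upper edge of that span, within a point of its end. Up to a reaction energy of +4.2 kcal/mol, their median, these steps make up the less uphill half, with saddle points at a median of 51%; the other half at 53%: in this class the bonds have come less far at the saddle points of the less uphill steps; this step is of the more uphill half. Three classes computed alike, in the order of their median reaction energies, each with that median and with the median of how far the bonds have come at its saddle points: 39 steps of the kind a ring closure of an N-imidoyl nitrile imine to a 4H-1,2,4-triazole: -50.8 kcal/mol, 11%; 246 steps of the kind a retro-Diels-Alder loss of carbon dioxide from the bicyclic adduct of a 2-pyrone and an alkene: -9.5 kcal/mol, 54%; this step's own class, 181 steps: +4.2 kcal/mol, 51%. In 0 of every 100 steps of this step's class the bond that stands in Si6-C2's place is further along at the saddle point than the one in Si6-C1's, in 98 the other way round; in 2 the two are level or no call can be made; in this step Si6-C1 is the further along. On a next step of this step's class allow for 2 points to either side of the class's median: eight of ten or more of its steps lie within that; less far the less uphill that next step is.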